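Let us put the reactant on the board, `C1[C@@H]2[CH2:9][C@@H:6]2[O:7]1`, and read it as drawn. We have a three-membered carbon ring sharing one edge with a four-membered ring that holds the oxygen O7. C6 is one of the two shared carbons. It carries H6, it is bonded to O7, and it is bonded to the methylene carbon C9. On the other side of the arrow stands `C1[C@H]([CH3:9])[C-:6]=[O+:7]1`. There the four-membered ring is still intact, C9 has become a methyl group on the neighbouring ring carbon, and C6 has only two neighbours, drawn with a negative formal charge next to a positively charged O7.

Which bonds must change is then plain. C9-C6 breaks, and the small carbon ring is gone. C6-H6 breaks, and C9-H6 forms, so the hydrogen moves from one end of the opening bond to the other. O7-C6 is drawn single on the left and double on the right, so it rises to a double bond. Three of the four named atoms, C6, H6 and C9, make up the ring at the transition state, and O7 stands outside it.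

What would we expect from the drawing alone? The forecaster reasoned that the step is the reverse of a carbene inserting into a neighbouring bond to hydrogen, so that it should cost roughly its own reaction energy plus a small increment. The forecaster thought that opening the small ring and donation from the lone pair of O7 would soften that cost, and it reasoned that the four-membered ring would take some of the benefit back. For the motion, the forecaster pictured the carbon-carbon bond stretching before the hydrogen swings across. The forecaster argued that an energy-consuming step should have a late transition state. The profile was expected to show two distinguishable stages through a single saddle.

Now we walk the path. Two conventions for the board: the level is B3LYP-D3(BJ)/def2-SVP in the gas phase and the energies are given in electronic energy, unless something else is named; a barrier is counted from the minimum at the reactant end of the path. Also, the bond orders are of Wiberg's kind, in the IAO basis and the charges are IAO charges.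

We start with the top of the hill, where the calculation gives a barrier in electronic energy above the minimum at the reactant end of the path at B3LYP-D3(BJ)/def2-SVP in the gas phase that comes to 55.3 kcal/mol. A single-point check on the same geometry yields a barrier in electronic energy above the minimum at the reactant end of the path at ωB97M-V/def2-TZVP//B3LYP-D3(BJ)/def2-SVP in the gas phase that comes to 54.7 kcal/mol. On the height, the blind forecast of 42.0 kcal/mol for the barrier in electronic energy above the minimum at the reactant end of the path at B3LYP-D3(BJ)/def2-SVP in the gas phase lies 13.3 kcal/mol under the calculated value.

Where along the bond changes does that top sit? The transition state lies at 41% of the stretch of the path in which the bonds change. The blind forecast that the transition state would be late does not hold: judged by how far the bond changes have come, the transition state is central.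

Next we look just beyond the summit and ask where H6 stands between its two carbons. 51% into the stretch of the path in which the bonds change, the electronic energy at B3LYP-D3(BJ)/def2-SVP in the gas phase stands at 52.1 kcal/mol above the minimum at the reactant end of the path; C9-H6 is 1.20 Å long (bond order 0.64), C6-H6 is 1.49 Å long (0.29), C9-C6 is 1.95 Å long (0.35).

Do the three bonds go one after the other? C9-C6 reaches half of its change at 42% of the stretch of the path in which the bonds change, and C9-H6 reaches half of its change at 44% of that stretch. As for the sequence, the blind forecast that C9-C6 would change before C9-H6 along the path stays open: the calculation does not settle it.

And the form of the profile: the forecast that the path would run in two stages does not hold: the path runs in one stage.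

What remains is the product end, where we look at the methyl group on C9 and at the distance from C9 to the two-coordinate C6. 99% into the stretch of the path in which the bonds change, the electronic energy at B3LYP-D3(BJ)/def2-SVP in the gas phase stands at 35.9 kcal/mol above the minimum at the reactant end of the path; C9-H6 is 1.11 Å long (bond order 0.92), C6-H6 is 2.13 Å long (0.04), C9-C6 is 2.27 Å long (0.08).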